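Follow the reaction `C=C/[CH:5]=[N+:8](\C)[CH2-:1].CO[CH:4]=[CH2:3]>>C=C[C@@H:5]1[N:8](C)[CH2:1][CH2:3][C@H:4]1OC` along its path: which bonds change, where does the transition state lie and how high is it?

Two bonds have to be made, C5-C4 and C1-C3, and none has to be broken outright. C5-N8 drops to a single bond, and C4-C3 drops to a single bond.

In `C=C/[CH:5]=[N+:8](\C)[CH2-:1]`, N8 carries the formal positive charge and is bonded to C5, to C1 and to a methyl group. C1 is a methylene end with the formal negative charge, and C5 bears the vinyl group. In `CO[CH:4]=[CH2:3]`, C4 bears the methoxy group and C3 is the methylene end of the double bond. C5 and C1 are the two ends of the three-atom unit C5, N8, C1, while C4 and C3 are the two ends of the double bond. Joining these ends closes a five-membered ring in `C=C[C@@H:5]1[N:8](C)[CH2:1][CH2:3][C@H:4]1OC`, running N8, C1, C3, C4, C5. That ring keeps the methyl group on N8, the vinyl group on C5 and the methoxy group on C4. Both C4 and C5 carry one hydrogen there and are drawn with defined stereochemistry.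

The step drawn here, read from left to right, is a 1,3-dipolar cycloaddition of an azomethine ylide to an alkene.

The reacting atoms form a ring of five atoms at the transition state, and its shape is exo, with the methoxy group as the reference group.

Two conventions apply from here on. The setting, unless another is named: electronic energy, B3LYP-D3(BJ)/def2-SVP, the gas phase, with a barrier measured from the complex of the two partners. The charges are IAO charges and the bond orders are of Wiberg's kind, in the IAO basis.

The pairs to watch are C5 with C4 and C1 with C3. At these atoms, the point at 2% of the stretch of the path in which the bonds change has an electronic energy at B3LYP-D3(BJ)/def2-SVP in the gas phase of 3.0 kcal/mol above the complex of the two partners, with 2.81 Å for C5-C4 (bond order 0.05), 2.87 Å for C1-C3 (0.06).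

Where does the transition state lie? The transition state comes at 42% of the stretch of the path in which the bonds change.

How high does it stand? It has a barrier of 8.6 kcal/mol above the complex of the two partners, in electronic energy at B3LYP-D3(BJ)/def2-SVP in the gas phase. Beside this stands a barrier of 10.2 kcal/mol above the complex of the two partners, in electronic energy at ωB97M-V/def2-TZVP//B3LYP-D3(BJ)/def2-SVP in the gas phase.

How far have the two forming bonds changed there? At the transition state the two forming bonds stand, on average, at 30% of their change in bond order; under 40% counts as early and over 60% as late, so it is early; the per cent of the stretch measures something else, the place on the way. The path has a single stage.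

Beyond the transition state, the atoms to look at are again C5 and C4, then C1 and C3. Here, the point at 97% of the stretch of the path in which the bonds change has an electronic energy at B3LYP-D3(BJ)/def2-SVP in the gas phase of 30.5 kcal/mol below the complex of the two partners, with 1.80 Å for C5-C4 (bond order 0.83), 1.57 Å for C1-C3 (0.97). The path goes on beyond the point at 97% of that stretch: the energy there is still 10.7 kcal/mol above the minimum at the product end of the path. For the path as a whole, the calculation gives a reaction energy of -41.2 kcal/mol between the minima at the two ends of the path, in electronic energy at B3LYP-D3(BJ)/def2-SVP in the gas phase. For steps of this kind the more reliable ωB97M-V/def2-TZVP puts the reaction energy about 9 kcal/mol lower than B3LYP-D3(BJ)/def2-SVP does, which would make it about -50 kcal/mol for this step.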